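Exam question: following the reaction `CC/[CH:9]=[N+:7](/C)[O-:1].FC(F)(F)C[C:8]#[CH:4]>>CC[C@H:9]1[N:7](C)[O:1][C:8](CC(F)(F)F)=[CH:4]1` from left to right, where does its transition state lie and how high is the barrier?

Answer. The left-hand partner is `CC/[CH:9]=[N+:7](/C)[O-:1]`. Its C9 carries a hydrogen and an ethyl group and is double-bonded to N7. N7 bears a methyl group and O1, and the drawing gives N7 a formal positive charge and O1 a formal negative charge. The right-hand partner is `FC(F)(F)C[C:8]#[CH:4]`. Its C4 is the end carbon of the triple bond and carries a hydrogen. Its C8 is the inner carbon of the triple bond and carries a methylene group, and that methylene group carries the trifluoromethyl group. Neither C4 nor C8 bears a charge as drawn.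

The product `CC[C@@H:9]1[CH:4]=[C:8](CC(F)(F)F)[O:1][N:7]1C` holds a five-membered ring. Read around that ring, the atoms run C9, N7, O1, C8, C4 and back to C9. The ethyl group stays on C9, next to N7, and the methylene group stays on C8, next to O1. C4 keeps its hydrogen. Two new bonds close the ring: C9-C4 forms and O1-C8 forms. C9-N7 drops to a single bond. C4-C8 is a triple bond in the right-hand partner as drawn and a double bond in the product. The formal charges on N7 and O1 are gone from the drawing of the product. As drawn, from left to right, this step is a 1,3-dipolar cycloaddition of a nitrone to an alkyne.

That leaves the path itself. Here the level is B3LYP-D3(BJ)/def2-SVP in the gas phase, energies are told in electronic energy and a barrier is measured from the complex of the two partners, save where something else is named. By bond order is meant the Wiberg bond order in the IAO basis. Along the path the bonds change in one stage.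

What lengths and bond orders do C9-C4 and O1-C8 have on the climb? The point at 25% of the stretch of the path in which the bonds change has an electronic energy at B3LYP-D3(BJ)/def2-SVP in the gas phase of 16.1 kcal/mol above the complex of the two partners, with 2.39 Å for C9-C4 (bond order 0.16), 2.31 Å for O1-C8 (0.14).

Where does the transition state lie? The transition state comes at 41% of the stretch of the path in which the bonds change.

How far has the change in bond order gone there? The two forming bonds have made 30% of their change in bond order at the transition state, on average: by that measure (under 40% early, over 60% late) it is early; where it lies on the way, in per cent of the stretch, is another measure.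

How high is the barrier? The calculation gives an 18.4 kcal/mol barrier in electronic energy above the complex of the two partners at B3LYP-D3(BJ)/def2-SVP in the gas phase. Beside it stands a 19.4 kcal/mol barrier in electronic energy above the complex of the two partners at ωB97M-V/def2-TZVP//B3LYP-D3(BJ)/def2-SVP in the gas phase.

Now back to C9-C4 and O1-C8: the point at 50% of the stretch of the path in which the bonds change has an electronic energy at B3LYP-D3(BJ)/def2-SVP in the gas phase of 17.3 kcal/mol above the complex of the two partners, with 2.07 Å for C9-C4 (bond order 0.48), 2.07 Å for O1-C8 (0.39). From the point at 50% of that stretch the energy has 57.1 kcal/mol yet to fall to the minimum at the product end of the path. For the whole step the calculation finds a reaction energy of -39.8 kcal/mol in electronic energy between the minima at the two ends of the path at B3LYP-D3(BJ)/def2-SVP in the gas phase.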